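The chain as drawn, `C[C:1](C/[C:3](N)=[CH:8]\N)=[O:2]`, has a methyl ketone at one end: C1 carries the methyl group and the carbonyl oxygen O2. Next to C1 sits a methylene, and next to that sits C3, which bears an amino group and a double bond to C8. C8 bears the second amino group and one hydrogen. With the methylene labelled as well, the same molecule reads `C[C:1](=O)[CH2:4]/[C:3](N)=[CH:8]\N`, and the methylene is C4.

Two channels start from this one molecule. Channel 1 is `C[C:1](C/[C:3](N)=[CH:8]\N)=[O:2]>>C[C@@:1]12C[C@:3]1(N)[C@H:8](N)[O:2]2`. Here C1-C3 and C8-O2 form, while C3-C8 drops to a single bond and C1-O2 drops to a single bond. The product has a three-membered ring of C1, C3 and the methylene, and a four-membered ring of C1, C3, C8 and O2, and the two rings share C1-C3.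

Channel 2 is `C[C:1](=O)[CH2:4]/[C:3](N)=[CH:8]\N>>C[C:1](=O)[C@@H:8](N)[C:3](N)=[CH2:4]`. Here C1-C8 forms and C4-C1 breaks, while C4-C3 rises to a double bond and C3-C8 drops to a single bond. In the product the acetyl group sits on C8, and the chain stays open. At the transition state of each channel the reacting atoms form a ring of four atoms.

From these structures the forecaster reasoned that channel 1 would have to bend the chain toward the two small rings. It thought that the amino groups would help C3 reach C1, but it judged that nothing would make up for the lost carbonyl. For channel 2 the forecaster pictured a shift of the acetyl group with the amino groups on C3 and C8 helping at the migrating end. It reasoned that the barrier there would come only from the tight four-centre arrangement. The forecaster expected that channel 2 would have the lower barrier and that the gap between the two would be clear.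

The energies are the RGD1 data set's own, at B3LYP-D3/TZVP; the set assigned each saddle point to its reaction with a trained classifier and reports no path followed from any of them at a DFT level; bond orders and charges are ours, at B3LYP-D3(BJ)/def2-SVP on the data set's geometries. Throughout, the level is B3LYP-D3/TZVP in the gas phase and the energies are given in electronic energy, unless something else is named; a barrier is counted from the reactant as the data set optimised it on its own. On the two barriers, the blind forecast that channel 2 would have the lower barrier holds: the barrier in electronic energy at B3LYP-D3/TZVP in the gas phase (above the reactant as the data set optimised it on its own) on channel 1, 65.9 kcal/mol, is higher than that on channel 2, 53.7 kcal/mol. Channel 2 has the lower barrier of the two channels told here, and the barrier in electronic energy at B3LYP-D3/TZVP in the gas phase (above the reactant as the data set optimised it on its own) of channel 2 lies 12.2 kcal/mol below that of channel 1. The size of that gap is the other question: the blind forecast of 12.0 kcal/mol for the gap by which channel 2 would lie below the other, both barriers taken in electronic energy at B3LYP-D3/TZVP in the gas phase (above the reactant as the data set optimised it on its own), came out 0.2 kcal/mol too small, which counts as a hit.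

Turning to the products, the reaction energy in electronic energy at B3LYP-D3/TZVP in the gas phase (between the molecules of the two sides, each as the data set optimised it on its own) on channel 2, -0.1 kcal/mol, is lower than that on channel 1, 37.2 kcal/mol.

Each channel's saddle point comes next. For these structures, the charges are IAO charges and the bond orders are of Wiberg's kind, in the IAO basis, at B3LYP-D3(BJ)/def2-SVP on the data set's geometries. The transition state is central in both channels. In channel 1, on average the two forming bonds stand at 44% of their change in bond order at the transition state of channel 1, and at the transition state of channel 1, C8-O2 is less advanced than C1-C3. In channel 2, on average the two forming and breaking bonds stand at 50% of their change in bond order at the transition state of channel 2, and at the transition state of channel 2, C1-C8 is further along than C4-C1. On the balance between the changing bonds, the synchronicity at the transition state of channel 1, 0.41, is smaller than that at the transition state of channel 2, 0.79.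

The atoms shared by both channels can be set side by side. The carbonyl carbon shows up as C1 with a charge of 0.33 e at the transition state of channel 1, and as C1 with a charge of 0.33 e at the transition state of channel 2. C8 gets a new bond in both channels, to O2 in channel 1 and to C1 in channel 2. The calculation shows C8 with a charge of 0.19 e at the transition state of channel 1, and C8 with a charge of -0.12 e at the transition state of channel 2.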